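`C=[C:5]=[N:4][C:13](C)=[C:10]=C>>C=[C:5]1[C:10](=C)[C:13](C)=[N:4]1` is the first reaction, and `[H]/[N:7]=[CH:9]\C[N:2](N)[NH:12][OH:1]>>N[N:2]1C[C@@H:9]([NH2:7])[N@H+:12]1[O-:1]` is the second reaction. When an open chain of cumulated double bonds that closes a small ring through a new carbon-carbon bond is set beside a hydroxylated hydrazine chain that closes a small ring onto its imine carbon while a hydrogen passes from oxygen to nitrogen, how wide is the gap between their barriers in electronic energy, how wide is it in free energy, and by how much has it moved between the two?

I take no summary of a drawing on trust and go through each one atom by atom. The starting molecule of the first reaction, `C=[C:5]=[N:4][C:13](C)=[C:10]=C`, is an open chain that holds six carbon atoms and one nitrogen atom. At one end a terminal methylene group is doubly bonded to C5, and C5 is doubly bonded to N4. N4 carries a single bond to C13. C13 bears a methyl group and is doubly bonded to C10, and C10 is doubly bonded to a second terminal methylene group. That makes four double bonds, arranged in two cumulated pairs with one single bond between the pairs.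

The product is `C=[C:5]1[C:10](=C)[C:13](C)=[N:4]1`. C5-C10 forms, the one new bond of the whole change. N4-C5 drops to a single bond, C13-N4 rises to a double bond, and C13-C10 drops to a single bond. The two terminal methylene groups and the methyl group come through untouched, each still on the carbon that bore it at the start: one methylene on C5, the other on C10, the methyl on C13. What is there at the end and was absent at the start is a ring. It has four members, three carbons and one nitrogen, with one double bond inside it and two methylene groups doubly bonded to it from outside. Every hydrogen stays on its own carbon: two on each methylene group and three on the methyl group, seven bonds to hydrogen on either side of the arrow.

The starting molecule of the second reaction, `[H]/[N:7]=[CH:9]\C[N:2](N)[NH:12][OH:1]`, is built from other atoms. An imine stands at one end: N7 bears one hydrogen and is doubly bonded to C9, which bears one hydrogen too. A methylene group links C9 to N2. N2 bears an amino group and is bonded to N12, N12 bears one hydrogen and O1, and O1 bears H1. The count of bonds to hydrogen is one on N7, one on C9, two on the methylene group, two on the amino group, one on N12 and one on O1, eight in the whole molecule.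

The product is `N[N:2]1C[C@@H:9]([NH2:7])[N@H+:12]1[O-:1]`. N12-C9 forms and N7-H1 forms, while O1-H1 breaks; C9-N7 drops to a single bond. Two bonds form and one breaks. New at the end are a ring, an amino group on C9 made of N7 with its old hydrogen and the former H1, and a pair of formal charges, positive on N12 and negative on O1. The ring has four members, two nitrogens and two carbons. The amino group on N2 is carried along unchanged.

Now the likeness, checked against the drawings. Each reaction starts from one open chain and ends in one molecule with a four-membered ring that holds nitrogen, and in each a double bond between carbon and nitrogen at the start is drawn single at the end. The differences are several. The first reaction has one nitrogen and no oxygen; the second reaction has four nitrogens and one oxygen. The product of the first reaction is drawn free of formal charges; the product of the second reaction carries two. The new ring bond joins carbon to carbon in the first reaction and nitrogen to carbon in the second reaction. In the first reaction each hydrogen keeps its partner. In the second reaction H1 changes its partner from O1 to N7.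

On the lists of changing bonds, one or more of the bonds that form or break in the second reaction end at a hydrogen atom, in the first reaction none does; both start from one molecule and end as one.

Each barrier is counted from the minimum at the reactant end of the path; all stand at ωB97M-V/def2-TZVP on geometries from B3LYP-D3(BJ)/def2-SVP in the gas phase. Temperature 298.15 K; zero-point and thermal terms from a frequency calculation at B3LYP-D3(BJ)/def2-SVP. The barrier of the first reaction, kind by kind, in kcal/mol: 29.3 (electronic energy), 28.9 (with zero-point energy), 28.4 (enthalpy), 29.6 (free energy, harmonic, 1 atm), 29.3 (free energy, low modes after Grimme, 1 M). From electronic energy to free energy, the second reaction's barrier in kcal/mol reads 29.2 (electronic energy), 27.4 (zero-point energy added), 26.4 (enthalpy), 28.9 (free energy, harmonic, 1 atm), 28.6 (free energy, low modes after Grimme, 1 M). Moving the standard state from 1 atm to 1 M leaves both free-energy barriers as they are: in each reaction one species goes in and one saddle point comes out. Apart from the standard state, the last step moves the first reaction's barrier by about -0.3 and the second's by about -0.2 kcal/mol: the low modes' treatment after Grimme.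

Among ring closures of its own kin, the first reaction's zero-point step, -0.4 kcal/mol, lies above the last tenth of the 2,894 reactions from one molecule with no hydrogen among the atoms whose bonds form or break, whose changing bonds close a ring of four: median -1.9, first and last tenth -3.3 and -0.8 kcal/mol. For the hydrogen that passes from O1 to N7, the second reaction's zero-point step, -1.8 kcal/mol, lies above the last tenth of the 250 reactions from one molecule, where a hydrogen goes from oxygen to nitrogen: median -3.2, first and last tenth -4.1 and -2.3 kcal/mol. Side by side, carbon chain and hydrazine chain, zero-point energy shifts the second reaction's barrier by -1.8 and the first reaction's by -0.4 kcal/mol; 1.4 kcal/mol lies between the two steps, and the lower one is the second reaction's. With the bonds to hydrogen already counted off the drawings, the first reaction has seven modes above 2,500 cm-1 in the reactant and seven at the saddle point; the second has eight and seven; in both the first count equals the number of bonds to hydrogen atoms. O1-H1 breaks in the second reaction, and in the calculation the modes above 2,500 cm-1 move the first reaction's barrier by 0.0 and the second's by -5.3 kcal/mol: the second reaction's part is the lower by 5.3 kcal/mol; all other modes together move the first's by -0.4 and the second's by +3.5 kcal/mol. Other pairs of the same build were counted as well: as in 79 of 100 pairs of this kind, the reaction with a hydrogen among the atoms whose bonds form or break has the lower zero-point step. The modes above 2,500 cm-1 are the stretches of the bonds to hydrogen; in the second reaction the hydrogen whose bond breaks has no such stretch at the saddle point, and that stretch's zero-point energy comes off the barrier. For the carbon-carbon closure set against the nitrogen-carbon closure, counted as the first reaction's barrier less the second's, the gap is +0.1 kcal/mol in electronic energy and +0.7 kcal/mol in free energy (low modes after Grimme, 1 M): it has moved by no more than 1.0 kcal/mol.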